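`O=[CH:3]/[CH:7]=[CH:4]\[NH2:1]`

Four atoms, N1, C3, C7 and C4, make up the ring of the reacting atoms at the saddle point of this step: `O=[CH:3]/[CH:7]=[CH:4]\[NH2:1]>>[CH:7]#[CH:4].O=[CH:3][NH2:1]`. This step is classed by the bonds that change in it: a carbon-nitrogen bond forms, a carbon-carbon bond breaks, a carbon-nitrogen bond breaks and a carbon-carbon double bond becomes a triple bond; the other members are steps that start from one molecule, taken from a public data set and computed anew, that share this pattern. For the class it counts which bonds change and which of them share an atom, nothing else in the molecule; no member has more than 10 non-hydrogen atoms.

The reactant is a chain of three carbons with a nitrogen at one end and an oxygen at the other. C3 is the aldehyde carbon: it carries the doubly bonded oxygen and one hydrogen, and a single bond joins it to C7. C7 and C4 share a carbon-carbon double bond, and each carries one hydrogen. C4 also carries N1, the nitrogen of an amino group with two hydrogens. As drawn, the amino group and the aldehyde group stand cis across that double bond. In the step, N1-C3 forms, N1-C4 breaks and C3-C7 breaks. C4-C7 rises to a triple bond, and C4 and C7 now bear one hydrogen each: this fragment is acetylene. C3 now bears the oxygen, one hydrogen and the amino group: this fragment is formamide.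

Both barriers count from the minimum at the reactant end of the path, at B3LYP-D3(BJ)/def2-SVP in the gas phase, with geometries and harmonic frequencies of that level; in this class one molecule passes through the saddle point. No vibration is ever at rest; what all of them keep at absolute zero is the zero-point energy, and its change enters the barrier. A correction of -3.4 kcal/mol leads from this step's barrier of 93.9 kcal/mol in electronic energy to 90.5 kcal/mol with zero-point energy. -2.8 kcal/mol is the median correction over 50 of the class's steps, and -3.8 kcal/mol to -2.2 kcal/mol holds four in five of them; the step told here lies inside that range. To estimate a further step of this class, take 2.8 kcal/mol off its electronic barrier and expect to be within 1.0 kcal/mol, as for at least four in five counted steps. 93.9 kcal/mol less 2.8 kcal/mol leaves 91.1 kcal/mol; computed: 90.5 kcal/mol; the gap, 0.6 kcal/mol, lies inside the margin.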